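`[CH2:7]=[NH+:4][CH2-:9].COc1cccc([C:2]#[C:3]C)c1`

Same in both reactions: the three-atom partner `[CH2:7]=[NH+:4][CH2-:9]`, with N4 between C7 and C9, and a triple bond C3-C2 with a methyl group on C3. The 3-methoxyphenyl member runs `[CH2:7]=[NH+:4][CH2-:9].COc1cccc([C:2]#[C:3]C)c1>>COc1cccc([C:2]2=[C:3](C)[CH2:7][NH:4][CH2:9]2)c1`. The pentafluorophenyl member runs `[CH2:7]=[NH+:4][CH2-:9].C[C:3]#[C:2]c1c(F)c(F)c(F)c(F)c1F>>C[C:3]1=[C:2](c2c(F)c(F)c(F)c(F)c2F)[CH2:9][NH:4][CH2:7]1`.

I read the bonds off the drawings. C7-C3 forms. C9-C2 forms. The product ring has five atoms: C2, C3, C7, N4 and C9. C7-N4 drops to a single bond. C3-C2 is triple in the partner and double in the product.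

One thing differs: the group on C2. It is 3-methoxyphenyl in one reaction and pentafluorophenyl in the other. Its ring is bonded directly to C2, and C2 is an atom that gains a bond. The change sits right on a reacting atom.

What does this swap do to the barrier? Does it touch the new bonds? Does it reach C3, one atom along? I go to the energies. Unless the sentence names something else, read every energy as electronic energy at ωB97M-V/def2-TZVP on geometries from B3LYP-D3(BJ)/def2-SVP in the gas phase and every barrier as measured from the complex of the two partners. From the pentafluorophenyl member to the 3-methoxyphenyl member the barrier in electronic energy above the complex of the two partners at ωB97M-V/def2-TZVP//B3LYP-D3(BJ)/def2-SVP in the gas phase goes up by 4.4 kcal/mol, from 4.3 kcal/mol to 8.7 kcal/mol.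

Now the two transition states, side by side. Charges are IAO charges and bond orders are Wiberg bond orders in the IAO basis, at B3LYP-D3(BJ)/def2-SVP. The group stands on C2. The next bond to ask about is C9-C2. How far has it come in each member? Then C7-C3, at the other end of the triple bond: how far has that one come? How evenly do the two change? What charge sits on C7, on C9, on C2? The two members are about the same in the mean share of their change in bond order that the two forming bonds have made, the charge on C7, the charge on C9, the charge on C2 and the synchronicity, all at the transition state.

Where on the path do these structures stand? The transition state is early in both members.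

One reacting atom remains: C3, the carbon with the methyl group, where the new bond to C7 forms. What charge does it hold at the saddle point? The charge on C3 at the transition state of the 3-methoxyphenyl member, -0.06 e, is more negative than that at the transition state of the pentafluorophenyl member, -0.02 e.

Now the far end of the step. Each product holds the five-membered ring, with its group still on C2. Where does each path end? The reaction energy in electronic energy between the minima at the two ends of the path at ωB97M-V/def2-TZVP//B3LYP-D3(BJ)/def2-SVP in the gas phase for the 3-methoxyphenyl member, -79.0 kcal/mol, is higher than that for the pentafluorophenyl member, -83.1 kcal/mol.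

I finish with the barrier again, this time on the method that made the geometries. Here I have a barrier of 3.1 kcal/mol in electronic energy above the complex of the two partners at B3LYP-D3(BJ)/def2-SVP in the gas phase for the pentafluorophenyl member. Beside it stands a barrier of 8.3 kcal/mol in electronic energy above the complex of the two partners at B3LYP-D3(BJ)/def2-SVP in the gas phase for the 3-methoxyphenyl member.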